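Read this step with me, and take your time over the drawing: `n1ccc(-c2c(C)n[c:9]([O-:5])c(Br)c2)cc1.Fc1ccc(cc1)[CH2:7][Br:3]>>n1[c:9]([O:5][CH2:7]c2ccc(F)cc2)c(cc(-c2ccncc2)c1C)Br.[Br-:3]`

Faced with these structures, the forecaster thought that the anion's charge would spread into the ring and onto the ring nitrogen. What should that do to O5? The forecaster reasoned that the neighbouring bromine and the pyridyl substituent would draw charge further from O5. That should make O5 a weaker nucleophile than a simple phenoxide and raise the barrier. And the other partner? The forecaster judged the benzylic carbon favourable, with a ring able to support C7 in the transition structure and with bromide a good leaving group. The forecaster argued that the partners must reorganise and that the charge would end on a compact bromide that would be poorly stabilised. The forecaster guessed one figure for the barrier. The forecaster pictured C7-Br3 stretched beyond its length in the reactant and O5-C7 above its final length, and it guessed a length for each.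

Now go back to what you can read off the drawing yourself. O5 carries the negative charge, C7 is the methylene carbon bearing Br3, O5-C7 forms and C7-Br3 breaks.

The change drawn is a substitution of halide by an aryloxide.

How high is the barrier?

OrbMol v2 (a neural network potential) yielded the energies and structures.

Values are gas-phase free energy (Grimme's treatment of low modes, 1 atm and 298 K), counted from the complex of the two partners, if nothing else is said. In the calculation this step has a barrier of 15.8 kcal/mol. The blind guess of 12.0 kcal/mol for the barrier lies 3.8 kcal/mol under the calculated value. The path began from a single initial conformer.

Now you can look inside the saddle point. GFN2-xTB provided charges and Wiberg bond orders. Where has the charge gone? The substrate has given up charge at the saddle point, and the fluorobenzyl bromide has taken up charge at the transition state. What about the geometry around C7? The computed structure has O5-C7-Br3 at 166° in the transition structure. Turn to O5 and its ring carbon, and you find a C9-O5 bond order of 1.42 at the transition state.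

What about the bond that breaks? For this one the saddle point has a C7-Br3 bond order of 0.51. Set C7-Br3 measuring 1.98 Å at the start of the path beside C7-Br3 of length 2.47 Å at the saddle. The forecast of 2.33 Å for C7-Br3 is 0.14 Å shorter than the calculated value.

And the new bond? Here you read an O5-C7 bond order of 0.28. Put O5-C7 measuring 1.45 Å at the path's end next to O5-C7 measuring 2.06 Å at the saddle. The forecast of 2.02 Å for O5-C7 is 0.04 Å shorter than the calculated value. The potential approximates ωB97M-V in def2-TZVPD.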